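Two bonds have to be made in `c1ccc([CH:9]=[N+:8]=[N-:3])cc1.FC(F)(F)C[C:2]#[CH:7]>>FC(F)(F)C[C:2]1=[CH:7][N:3]=[N:8][C@@H:9]1c1ccccc1`: C9-C2 and N3-C7. What gives way to make room for them? C9-N8 drops to a single bond, and C2-C7, drawn triple in the alkyne, is drawn double in the product. No pair of bonded atoms comes apart entirely. C9 and N3 are the two ends of the chain C9, N8, N3, while C2 and C7 are the two ends of the alkyne. Joining end to end gives a five-membered ring of C9, C2, C7, N3 and N8. C9 keeps its hydrogen and its phenyl ring, and C2 keeps the methylene that carries the trifluoromethyl group. The step drawn here, read from left to right, is a 1,3-dipolar cycloaddition of a diazo compound to an alkyne.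

What has to be known before anyone quotes a barrier for this step? Which kind of energy is meant, and counted from where? One saddle point stands behind every number here, so how far does the number move when only the accounting changes?

Energies are given in electronic energy at ωB97M-V/def2-TZVP//B3LYP-D3(BJ)/def2-SVP in the gas phase and a barrier is counted from the separated molecules, unless something else is named. The calculation gives the step a barrier that comes to 14.7 kcal/mol in electronic energy above the separated molecules at ωB97M-V/def2-TZVP//B3LYP-D3(BJ)/def2-SVP in the gas phase.

Can that figure stand once the molecules vibrate? With the zero-point term included, the step has a barrier that comes to 15.8 kcal/mol in electronic energy with zero-point energy above the separated molecules at ωB97M-V/def2-TZVP//B3LYP-D3(BJ)/def2-SVP in the gas phase. And what of enthalpy? The same saddle point carries a barrier that comes to 15.4 kcal/mol in enthalpy above the separated molecules at ωB97M-V/def2-TZVP//B3LYP-D3(BJ)/def2-SVP in the gas phase. A sceptic also checks the shift directly: the barrier, counted from the separated molecules, moves by 0.7 kcal/mol when enthalpy takes the place of electronic energy at B3LYP-D3(BJ)/def2-SVP in the gas phase: the two values count as about the same.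

Free energy is the next thing to test. Here the step has a barrier that comes to 28.8 kcal/mol in free energy (harmonic, 1 atm) above the separated molecules at ωB97M-V/def2-TZVP//B3LYP-D3(BJ)/def2-SVP in the gas phase. The barrier, counted from the separated molecules, rises by 14.1 kcal/mol when free energy (harmonic, 1 atm) takes the place of electronic energy at B3LYP-D3(BJ)/def2-SVP in the gas phase.

How much of that figure hangs on the softest vibrations? Giving the low modes a treatment of their own leads to a barrier that comes to 29.9 kcal/mol in free energy (low modes after Grimme, 1 atm) above the separated molecules at ωB97M-V/def2-TZVP//B3LYP-D3(BJ)/def2-SVP in the gas phase.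

One choice is still open, and it is a matter of convention. The standard state of a free energy fixes the reference concentration of a dissolved species, or the reference pressure of a gas, at which that energy is quoted. Changing that reference leaves the step with a barrier that comes to 26.9 kcal/mol in free energy (harmonic, 1 M) above the separated molecules at ωB97M-V/def2-TZVP//B3LYP-D3(BJ)/def2-SVP in the gas phase. The same change, made beside the other treatment of the low modes, brings a barrier that comes to 28.0 kcal/mol in free energy (low modes after Grimme, 1 M) above the separated molecules at ωB97M-V/def2-TZVP//B3LYP-D3(BJ)/def2-SVP in the gas phase.

Where does the step lead once the saddle point is passed?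

The step has a reaction energy that comes to -47.6 kcal/mol in electronic energy between the minima at the two ends of the path at ωB97M-V/def2-TZVP//B3LYP-D3(BJ)/def2-SVP in the gas phase. The path shows a reaction energy that comes to -43.1 kcal/mol in electronic energy between the minima at the two ends of the path at B3LYP-D3(BJ)/def2-SVP in the gas phase.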